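`[H]/N=[C:4](/C)[O:9][CH2:2]C`

Two carbons flank the oxygen O9 in the reaction as drawn, `[H]/N=[C:4](/C)[O:9][CH2:2]C>>C[CH:2]=[O:9].[H]/N=[CH:4]/C`: on one side C4, which carries a methyl group and a double bond to a nitrogen bearing one hydrogen, and on the other side C2, which carries a methyl group and two hydrogens, one of them H2. In this step a carbon-hydrogen bond forms, a carbon-hydrogen bond breaks, a carbon-oxygen bond breaks and a carbon-oxygen single bond becomes a double bond; the steps of its class, steps that start from one molecule, taken from two public data sets and computed anew, all share this pattern of bonds between the same elements. For the class it counts which bonds change and which of them share an atom, nothing else in the molecule; no member has more than 9 non-hydrogen atoms. The starting molecule, `[H]/N=[C:4](/C)[O:9][CH2:2]C`, is an open chain with no ring and no formal charge on any atom. O9 is its link, with one single bond to C4 and one single bond to C2, and it bears no hydrogen. C4 bears no hydrogen in this drawing either. Along the chain, C2 and O9 stand between H2 and C4. In the step, the C2-H2 bond breaks and the C4-H2 bond forms. The C4-O9 bond breaks, and the C2-O9 bond rises to a double bond. At the saddle point, C4, O9, C2 and H2 make up a ring of four atoms. Two molecules result. One is acetaldehyde, `C[CH:2]=[O:9]`, where C2 now bears a double bond to O9. The other is the imine `[H]/N=[CH:4]/C`, where C4 now bears the former H2 in place of O9. Measured from the minimum at the reactant end of the path, the two barriers share one level, B3LYP-D3(BJ)/def2-SVP, which also gave geometries and harmonic frequencies; the gas counts as ideal, 1 atm, 298.15 K; in this class one molecule passes through the saddle point. Three terms lead from the electronic barrier to the free energy of activation: zero-point energy, thermal enthalpy, and minus the temperature times the entropy, each as a change. In electronic energy the barrier is 82.8 kcal/mol, in free energy 78.0 kcal/mol: this step's correction comes to -4.8 kcal/mol. In the 63 steps counted for this class the median correction is -4.1 kcal/mol, four in five from -5.7 kcal/mol to -2.8 kcal/mol; this step's correction lies inside that range. With 4.1 kcal/mol taken off, the electronic barrier met the barrier in free energy within 1.6 kcal/mol in at least four of five counted steps; the same serves for a further step of the class. For this step the median correction gives 78.7 kcal/mol, the computed barrier 78.0 kcal/mol: a gap of 0.7 kcal/mol, inside the margin.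

How often such an estimate holds was counted on some computed cases of the class; for further cases it may hold less often.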